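Which bonds have to be made and broken in `C=[C:1]=[C:9](C)[NH:2][C:3](=O)[CH3:7]>>O=[C:3]=[CH2:7].[H]/[N:2]=[C:9](/C)[CH:1]=C`? C1-H7 forms, while C7-H7 and N2-C3 break. H7 leaves C7, the methyl carbon of the acetyl group, and arrives on C1, the carbon with two double bonds in the reactant.

What becomes of the bonds between the heavy atoms that stay joined? C7-C3 rises to a double bond, N2-C9 rises to a double bond, and C9-C1 drops to a single bond. C3 and C7 leave with the oxygen as `[CH2:7]=[C:3]=O`, and the remaining atoms make up `[H]/[N:2]=[C:9](/C)[CH:1]=C`. At the saddle point the reacting atoms form a ring of six atoms: C1, C9, N2, C3, C7 and H7.

Where do the structures come from? The saddle point and the minima on both sides were optimised at B3LYP-D3(BJ)/def2-SVP in gas phase. Every other level here is a single point on those structures.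

How high is the barrier at the level of the geometry, and what does the step cost from end to end? In what comes now, energies are given in electronic energy at B3LYP-D3(BJ)/def2-SVP in the gas phase, unless something else is named, and a barrier is counted from the minimum at the reactant end of the path. This step has a barrier of 70.3 kcal/mol in electronic energy above the minimum at the reactant end of the path at B3LYP-D3(BJ)/def2-SVP in the gas phase. It comes with a reaction energy in electronic energy between the minima at the two ends of the path at B3LYP-D3(BJ)/def2-SVP in the gas phase that comes to 21.1 kcal/mol.

What remains of these numbers once the dispersion term is taken away? The calculation then has a barrier of 71.7 kcal/mol in electronic energy above the minimum at the reactant end of the path at B3LYP/def2-SVP//B3LYP-D3(BJ)/def2-SVP in the gas phase. Next to it stands a reaction energy in electronic energy between the minima at the two ends of the path at B3LYP/def2-SVP//B3LYP-D3(BJ)/def2-SVP in the gas phase that comes to 20.3 kcal/mol. At B3LYP-D3(BJ)/def2-SVP, in electronic energy, the D3(BJ) dispersion term lowers the barrier, counted from the minimum at the reactant end of the path, by 1.4 kcal/mol.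

What does M06-2X/def2-TZVP give on the same structures? For the saddle point it yields a barrier of 76.2 kcal/mol in electronic energy above the minimum at the reactant end of the path at M06-2X/def2-TZVP//B3LYP-D3(BJ)/def2-SVP in the gas phase. The two ends of the path then show a reaction energy in electronic energy between the minima at the two ends of the path at M06-2X/def2-TZVP//B3LYP-D3(BJ)/def2-SVP in the gas phase that comes to 19.2 kcal/mol. In electronic energy in the gas phase, the change from B3LYP-D3(BJ)/def2-SVP to M06-2X/def2-TZVP//B3LYP-D3(BJ)/def2-SVP raises the barrier, counted from the minimum at the reactant end of the path, by 5.9 kcal/mol.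

And ωB97M-V/def2-TZVP, the remaining level? Here the saddle point comes with a barrier of 75.1 kcal/mol in electronic energy above the minimum at the reactant end of the path at ωB97M-V/def2-TZVP//B3LYP-D3(BJ)/def2-SVP in the gas phase. For the ends of the path there is a reaction energy in electronic energy between the minima at the two ends of the path at ωB97M-V/def2-TZVP//B3LYP-D3(BJ)/def2-SVP in the gas phase that comes to 17.4 kcal/mol. In electronic energy in the gas phase, the change from B3LYP-D3(BJ)/def2-SVP to ωB97M-V/def2-TZVP//B3LYP-D3(BJ)/def2-SVP raises the barrier, counted from the minimum at the reactant end of the path, by 4.8 kcal/mol.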